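Look first at what stands on the drawing, and at nothing beyond it: `CO[C:9]1=[CH:4][CH2:5][CH2:3][CH:13]=[C:12]1C.N#C/[CH:6]=[CH:1]\C#N>>CO[c:9]1[cH:4][cH:5][cH:3][cH:13][c:12]1C.N#C[CH2:6][CH2:1]C#N`. On the left is a six-membered ring with two double bonds, one between C9 and C4 and one between C12 and C13. C9 bears the methoxy group, C12 bears the methyl group, and these two ring atoms are bonded to each other. C5 and C3 are neighbouring methylene carbons with no substituent. What stands next to them? C5 is joined to C4 and C3 to C13, and each of these two ring atoms carries a hydrogen and no other group. The methoxy group and the methyl group therefore sit one atom further out, on opposite sides of the pair. The second molecule has a double bond between C6 and C1, and each of these atoms bears a cyano group.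

What must change? H5-C5 breaks and H5-C6 forms; C3-H3 breaks and H3-C1 forms. C6-C1 drops to a single bond. The ring on the right is a benzene ring, and C5-C3, C5-C4 and C3-C13 gain double-bond character. The step drawn here, read from left to right, is a transfer of two hydrogens from a dihydroarene to an alkene, drawn as one step.

A sceptic still has to ask what the drawing leaves open. How high is the saddle point between the two sides? And how far does that figure depend on the level behind it? The saddle point and the minima on both sides were optimised at B3LYP-D3(BJ)/def2-SVP in the gas phase. Each of the two other levels, ωB97M-V/def2-TZVP and ωB97X-D/6-311+G(d,p), is a single-point energy on those structures.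

Any energy needs its terms named: the setting, unless another is named: electronic energy, B3LYP-D3(BJ)/def2-SVP, the gas phase, with a barrier measured from the separated molecules. What does each other level do to the barrier? Set against B3LYP-D3(BJ)/def2-SVP, ωB97M-V/def2-TZVP//B3LYP-D3(BJ)/def2-SVP raises the barrier, counted from the separated molecules, by 12.4 kcal/mol; both barriers are in electronic energy in the gas phase. The same question goes to the remaining level, and set against B3LYP-D3(BJ)/def2-SVP, ωB97X-D/6-311+G(d,p)//B3LYP-D3(BJ)/def2-SVP raises the barrier, counted from the separated molecules, by 8.6 kcal/mol; both barriers are in electronic energy in the gas phase.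

A shift is a difference, and a careful reader then asks where the barrier itself stands. Keeping the structures of the saddle point and of the minima on both sides as B3LYP-D3(BJ)/def2-SVP gave them, the barrier in electronic energy above the separated molecules in the gas phase is 14.9 kcal/mol at B3LYP-D3(BJ)/def2-SVP, 27.3 kcal/mol at ωB97M-V/def2-TZVP and 23.5 kcal/mol at ωB97X-D/6-311+G(d,p).

The two ends of the path deserve the same scrutiny. What separates the left side of the drawing from the right? The calculation finds a reaction energy of -37.6 kcal/mol in electronic energy between the separate, relaxed molecules of the two sides at B3LYP-D3(BJ)/def2-SVP in the gas phase. Next comes a reaction energy of -38.4 kcal/mol in electronic energy between the separate, relaxed molecules of the two sides at ωB97M-V/def2-TZVP//B3LYP-D3(BJ)/def2-SVP in the gas phase. The third figure is a reaction energy of -38.6 kcal/mol in electronic energy between the separate, relaxed molecules of the two sides at ωB97X-D/6-311+G(d,p)//B3LYP-D3(BJ)/def2-SVP in the gas phase.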